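The 2-fluorophenyl member: `COC(=O)[C:9]1=[C:2](c2ccccc2F)[N:6](C)[C:3](=[O:4])[C:7]1=[O:5]>>COC(=O)[C:9](/[C:2](c1ccccc1F)=[N:6]/C)=[C:7]=[O:5].[C-:3]#[O+:4]`

The acetoxymethyl member: `COC(=O)[C:9]1=[C:2](COC(C)=O)[N:6](C)[C:3](=[O:4])[C:7]1=[O:5]>>COC(=O)[C:9](/[C:2](COC(C)=O)=[N:6]/C)=[C:7]=[O:5].[C-:3]#[O+:4]`

Each of the two reactions drawn here, read from left to right, is a loss of carbon monoxide from a pyrrole-2,3-dione to an imidoylketene.

The 2-fluorophenyl member and the acetoxymethyl member start from the same five-membered ring with one nitrogen in it. Walk round that ring and the drawing is plain: N6 carries a methyl group, C3 is an amide carbonyl bearing O4, C7 is a ketone carbonyl bearing O5, C9 carries a methyl ester, and a carbon-carbon double bond joins C9 to C2. Two ring bonds break, N6-C3 and C3-C7, and this cuts C3 out of the ring with O4 still on it. No bond forms between atoms that were apart in the starting material. What remains rearranges its bonding: C9-C2 drops to a single bond, N6-C2 rises to a double bond, and C7-C9 rises to a double bond; in the piece cut out, C3-O4 rises to a triple bond. The products are carbon monoxide, made of C3 and O4, and an open chain holding an imine at N6 and C2 and a ketene at C9, C7 and O5, with the methyl ester still on C9. The one change sits on C2. In the 2-fluorophenyl member, C2 bears a benzene ring with fluorine on the carbon next to the point of attachment; in the acetoxymethyl member, it bears a methylene carbon carrying an acetate through oxygen. C2 is at neither end of a breaking bond, but it is bonded directly to N6, which is.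

For either member a barrier is the height above the reactant at its lowest located minimum; the energies at both levels rest on the geometries optimised at B3LYP-D3(BJ)/def2-SVP; the numbers compared are electronic energies in the gas phase; a gap is called only where it is larger than 1.0 kcal/mol.

The 2-fluorophenyl member's barrier stands at 45.4 kcal/mol and the acetoxymethyl member's at 45.2 kcal/mol at B3LYP-D3(BJ)/def2-SVP, a gap of 0.2 kcal/mol: too close to call.

The barriers at ωB97M-V/def2-TZVP are 42.7 kcal/mol for the 2-fluorophenyl member and 41.4 kcal/mol for the acetoxymethyl member: the two lie 1.3 kcal/mol apart, and the acetoxymethyl member has the lower barrier.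

From B3LYP-D3(BJ)/def2-SVP to ωB97M-V/def2-TZVP the 2-fluorophenyl member's barrier moves by -2.7 kcal/mol and the acetoxymethyl member's by -3.8 kcal/mol; with its sign, as the acetoxymethyl member's barrier less the 2-fluorophenyl member's, the gap reads -0.2 kcal/mol and then -1.3 kcal/mol: a move of 1.1 kcal/mol.

Over 202 counted pairs, made of 139 reactions of this class, a single barrier moves by a median of 2.7 kcal/mol, the gap of a pair by a median of 0.5 kcal/mol, signs left aside; eight of ten gaps stay within 1.0 kcal/mol; among the 139 pairs with a called gap at B3LYP-D3(BJ)/def2-SVP the order is the same at ωB97M-V/def2-TZVP for 118, the other way round for none and too close to call for 21; this pair is one of those counted.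

Should a further pair of this class come up, what the gap is at B3LYP-D3(BJ)/def2-SVP serves as the estimate at ωB97M-V/def2-TZVP, and eight of ten stay within 1.0 kcal/mol of that; a single barrier is another matter: its median move, 2.7 kcal/mol, is at least twice the gap's, 0.5 kcal/mol; none of these numbers says how accurate either level is.

Here the gap moves by 1.1 kcal/mol, which is beyond the allowance of 1.0 kcal/mol; too close to call at B3LYP-D3(BJ)/def2-SVP, the pair's order is called at ωB97M-V/def2-TZVP: the acetoxymethyl member has the lower barrier.

How often such an estimate holds was counted on some computed cases of the class; for further cases it may hold less often.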